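What has to happen to the bonds in `O=[C:8]=[CH:5]Br.CCO[CH:2]=[CH2:7]>>CCO[C@H:2]1[C@H:5](Br)[C:8](=O)[CH2:7]1`?

The step drawn here, read from left to right, is a [2+2] cycloaddition of a ketene with an alkene to a cyclobutanone. Two bonds have to be made and none has to be broken: C5-C2 forms and C8-C7 forms. C5-C8 drops to a single bond, and C7-C2 drops to a single bond. In the ketene, C8 is the central carbon, doubly bonded to oxygen and to C5, and C5 carries a bromine and a hydrogen. In the ethyl vinyl ether, C2 carries the ethoxy oxygen and a hydrogen, and C7 is the methylene end. The product has a four-membered ring running C2, C5, C8, C7, with bromine and ethoxy on neighbouring ring carbons and the carbonyl carbon C8 between C5 and C7. C2 and C5 are its stereocentres.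

The zero of every barrier is the separated molecules; all barriers rest on electronic energies from B3LYP-D3(BJ)/def2-SVP; the geometries are those optimised in the gas phase, and a solvent model enters by single-point energies on them. This step's barrier is 6.5 kcal/mol in the gas phase and 3.4 kcal/mol in a conductor-like polarizable continuum model of toluene; that makes a shift of -3.1 kcal/mol. With 79 steps of this class counted, the shifts centre on a median of -1.7 kcal/mol, with eight of ten inside -3.1 kcal/mol to -0.9 kcal/mol; this step is one of the counted; it lies at the lower edge of that span. Where a further step of this class comes in, the barrier in the conductor-like model of toluene is estimated as the one in the gas phase less 1.7 kcal/mol, the margin being 1.4 kcal/mol (so far does the span reach from its median); such a margin leaves the continuum model's own error aside; at 1.4 kcal/mol the margin is over half of the median's 1.7 kcal/mol: the rule says which way the barrier shifts rather than how far. Carried out on this step, the rule gives 6.5 kcal/mol less 1.7 kcal/mol, that is 4.8 kcal/mol, while the conductor-like model of toluene gives 3.4 kcal/mol, so that 1.4 kcal/mol lies between the two, inside the margin; had nothing been taken off, 3.1 kcal/mol would lie between the two.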